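At the reactant end of the path stand two separate molecules, a nitrone and an imine: `C/[N+:8]([O-:6])=[CH:2]/C#N.C/[N:3]=[CH:9]/CC(F)(F)F>>C[N:8]1[O:6][N:3](C)[C@H:9](CC(F)(F)F)[C@H:2]1C#N`. In the nitrone, N8 carries a methyl group and a formal positive charge, O6 carries a formal negative charge, and N8 is double-bonded to C2, which bears the cyano group and one hydrogen. In the imine, N3 carries a methyl group and is double-bonded to C9, which bears one hydrogen and a methylene group linked to a trifluoromethyl group. At this end, O6 and C2 hold bonds only within the nitrone, and N3 and C9 only within the imine. The step drawn here, read from left to right, is a 1,3-dipolar cycloaddition of a nitrone to an imine. This way round is one of two ways in which these two partners could add; calculation alone does not settle which way such partners take in an experiment.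

Two bonds form, C2-C9 and O6-N3. C2-N8 drops to a single bond, and C9-N3 drops to a single bond. In the drawn product, N8, O6, N3, C9 and C2 make up a five-membered ring, in which O6 is bonded to both nitrogens and neither formal charge remains. The cyano group stays on C2, the methylene group stays on C9, and each methyl group stays on its nitrogen. The transition state on this path is exo.

The setting, unless another is named: electronic energy, B3LYP-D3(BJ)/def2-SVP, the gas phase, with a barrier measured from the complex of the two partners. The bond orders are of Wiberg's kind, in the IAO basis. The pairs of atoms to look at are C2 with C9 and O6 with N3. The point at 3% of the stretch of the path in which the bonds change has an electronic energy at B3LYP-D3(BJ)/def2-SVP in the gas phase of 12.2 kcal/mol above the complex of the two partners, with 2.63 Å for C2-C9 (bond order 0.06), 2.47 Å for O6-N3 (0.05).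

Where does the transition state lie? The transition state is reached at 57% of the stretch of the path in which the bonds change. How far have the bond changes come there? Judged by how far the bond changes have come at the transition state, 52% on average (under 40% early, over 60% late), the transition state is central; the per cent of the stretch says where it lies on the way, which is another measure. How high does the transition state stand? The climb comes out as a 31.4 kcal/mol barrier above the complex of the two partners, in electronic energy at B3LYP-D3(BJ)/def2-SVP in the gas phase. Beside it stands a 32.9 kcal/mol barrier above the complex of the two partners, in electronic energy at ωB97M-V/def2-TZVP//B3LYP-D3(BJ)/def2-SVP in the gas phase. The path runs in one stage.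

Beyond the transition state, the bonds to read again are C2-C9 and O6-N3. The point at 74% of the stretch of the path in which the bonds change has an electronic energy at B3LYP-D3(BJ)/def2-SVP in the gas phase of 28.4 kcal/mol above the complex of the two partners, with 1.71 Å for C2-C9 (bond order 0.79), 1.91 Å for O6-N3 (0.58). At 74% of that stretch the path is not yet at its end: the energy there lies 10.6 kcal/mol above the minimum at the product end of the path. The step has a reaction energy of 17.8 kcal/mol between the minima at the two ends of the path, in electronic energy at B3LYP-D3(BJ)/def2-SVP in the gas phase. B3LYP-D3(BJ)/def2-SVP puts this step's reaction energy too high: on the same geometries ωB97M-V/def2-TZVP gives +8.6 kcal/mol.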